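Student: How high is the barrier of this step, and which of its several numbers should I quote?

Tutor: Let us start from the structures, before any number: `C[C@H:3]([CH2:9]C#N)[O:6][CH:7]=[O:5]>>C/[CH:3]=[CH:9]/C#N.[O:6]=[CH:7][OH:5]`. C3 carries a methyl group and the ester oxygen O6. Its neighbour C9 carries the cyano group and the hydrogen H9. O6 is joined to C7, and C7 carries the carbonyl oxygen O5. As drawn, H9-O5 forms, while H9-C9 and C3-O6 break. C9-C3 rises to a double bond, O6-C7 rises to a double bond, and C7-O5 drops to a single bond. The reacting atoms form a ring of six atoms at the transition state.

The step drawn here, read from left to right, is an ester pyrolysis (syn elimination of an acid from a carboxylic or carbonic ester).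

The forecaster reasoned that the methyl group on C3 should stabilise the positive charge developing there as the carbon-oxygen bond lengthens. It reasoned that the cyano group on C9 should make the hydrogen transfer easier. The forecaster expected these two effects to bring the barrier somewhat below that of a plain secondary ester. It expected the exchange of bonds to cost energy overall, and it reasoned that conjugation of the new double bond with the cyano group should offset part of that cost.

Now we need a convention for the count: barriers are counted from the reactant at its lowest located minimum; unless something else is named they are given in electronic energy, in the gas phase, at ωB97M-V/def2-TZVP//B3LYP-D3(BJ)/def2-SVP. On that footing, the calculation arrives at a barrier of 46.5 kcal/mol in electronic energy above the reactant at its lowest located minimum at ωB97M-V/def2-TZVP//B3LYP-D3(BJ)/def2-SVP in the gas phase. The blind forecast of 42.0 kcal/mol for the barrier in electronic energy above the reactant at its lowest located minimum at ωB97M-V/def2-TZVP//B3LYP-D3(BJ)/def2-SVP in the gas phase was 4.5 kcal/mol too low.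

That is one number for the saddle point, and we can now walk through the other kinds of energy. Next comes a barrier of 42.1 kcal/mol in electronic energy with zero-point energy above the reactant at its lowest located minimum at ωB97M-V/def2-TZVP//B3LYP-D3(BJ)/def2-SVP in the gas phase. Enthalpy brings a barrier of 42.1 kcal/mol in enthalpy above the reactant at its lowest located minimum at ωB97M-V/def2-TZVP//B3LYP-D3(BJ)/def2-SVP in the gas phase. Free energy gives a barrier of 42.2 kcal/mol in free energy (harmonic, 1 atm) above the reactant at its lowest located minimum at ωB97M-V/def2-TZVP//B3LYP-D3(BJ)/def2-SVP in the gas phase. Treating the low modes differently gives a barrier of 42.1 kcal/mol in free energy (low modes after Grimme, 1 atm) above the reactant at its lowest located minimum at ωB97M-V/def2-TZVP//B3LYP-D3(BJ)/def2-SVP in the gas phase.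

A free energy also depends on its standard state, the reference pressure or concentration at which each species is counted, and for dissolved species that reference is a fixed concentration. On the concentration reference, the harmonic treatment has a barrier of 42.2 kcal/mol in free energy (harmonic, 1 M) above the reactant at its lowest located minimum at ωB97M-V/def2-TZVP//B3LYP-D3(BJ)/def2-SVP in the gas phase. The low-mode treatment has a barrier of 42.1 kcal/mol in free energy (low modes after Grimme, 1 M) above the reactant at its lowest located minimum at ωB97M-V/def2-TZVP//B3LYP-D3(BJ)/def2-SVP in the gas phase.

The zero of the count can also be moved. The minimum at the reactant end of the path is a starting point of its own, and from there the calculation has a barrier of 44.2 kcal/mol in electronic energy above the minimum at the reactant end of the path at ωB97M-V/def2-TZVP//B3LYP-D3(BJ)/def2-SVP in the gas phase.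

Finally, where does the step lead?

The path ends with a 10.7 kcal/mol reaction energy in electronic energy between the minima at the two ends of the path at ωB97M-V/def2-TZVP//B3LYP-D3(BJ)/def2-SVP in the gas phase. The geometry method shows a 9.6 kcal/mol reaction energy in electronic energy between the minima at the two ends of the path at B3LYP-D3(BJ)/def2-SVP in the gas phase. The separate molecules show a 17.3 kcal/mol reaction energy in electronic energy between the separate, relaxed molecules of the two sides at ωB97M-V/def2-TZVP//B3LYP-D3(BJ)/def2-SVP in the gas phase. The blind forecast of 6.0 kcal/mol for the reaction energy in electronic energy between the separate, relaxed molecules of the two sides at ωB97M-V/def2-TZVP//B3LYP-D3(BJ)/def2-SVP in the gas phase was 11.3 kcal/mol too low.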